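Student: How high is the barrier of this step, and what margin do I keep on a further reaction of its class?

Tutor: Take the groups around the reacting atoms from the reaction as drawn: `C[C@@H:8](c1ccoc1)[C:2](=O)[CH:3]=[N+:7]=[N-:5]>>C[C@@H:8](c1ccoc1)[CH:3]=[C:2]=O.[N:7]#[N:5]`. The step drawn here, read from left to right, is a Wolff rearrangement.

Left of the arrow stands a single molecule, with three reacting carbons in a row. C8 is a stereocentre: it carries a methyl group, a hydrogen, a furan ring and C2. That furan ring has five atoms, four carbons and one oxygen, and its point of attachment is a carbon one atom removed from the oxygen. C2 is a carbonyl carbon: it carries a doubly bonded oxygen and is bonded to C8 and to C3. C3 carries one hydrogen and the diazo group, with a double bond to N7, and N7 has a double bond to N5. As drawn, N7 bears a formal positive charge and N5 a formal negative charge, so the diazo group is neutral overall.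

Now the changes, read from the two sides of the arrow. C3-N7 breaks, and N7-N5 rises to a triple bond, so the two nitrogen atoms stand apart as a nitrogen molecule with no formal charges. C8-C2 breaks and C8-C3 forms: the carbon bearing the methyl group, the hydrogen and the furan ring is now bonded to C3. At C8 the drawn handedness stays, with C3 in the place of C2. C2-C3 rises to a double bond. What is new in the product is a ketene unit, in which C2 has a double bond to C3 and a double bond to its oxygen, and C3 keeps its hydrogen. The furan ring and the methyl group carry no changed bond.

In this class one molecule passes through the saddle point; level, geometries and harmonic frequencies: B3LYP-D3(BJ)/def2-SVP; an ideal gas, 298.15 K, 1 atm; barriers count from the reactant at its lowest located minimum. Added here are the changes in zero-point energy and thermal enthalpy and the entropy term, which is minus the temperature times the change in entropy. In electronic energy 42.9 kcal/mol, in free energy 39.3 kcal/mol: this reaction's correction comes to -3.6 kcal/mol. The entropy term alone comes to -0.8 kcal/mol: a single molecule keeps its translation and nearly all its rotation on the way to the saddle point. In the 104 reactions counted for this class the median correction is -4.9 kcal/mol, four in five from -5.6 kcal/mol to -3.6 kcal/mol; here it lies at the upper end of that range. What to try on a further reaction of the class: take off 4.9 kcal/mol, allow a margin of 1.3 kcal/mol; at least four cases in five stayed inside that. What the median correction gives here, 38.0 kcal/mol, misses the computed 39.3 kcal/mol by 1.3 kcal/mol: inside the margin.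

How often such an estimate holds was counted on some computed cases of the class; for further cases it may hold less often.

B3LYP-D3(BJ)/def2-SVP puts this step's electronic barrier too high: on the same geometries ωB97M-V/def2-TZVP gives 34.9 kcal/mol.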